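Student: How high is the barrier for the ethyl group moving from oxygen to nitrogen with loss of carbon dioxide, and how close did a forecast from the structures alone come?

Let us begin with what the forecaster could see. It had the drawn reactant `C[CH2:1][O:2][C:7](=O)[NH:8]N` and the two products `C[CH2:1][NH:8]N` and `O=[C:7]=[O:2]`, the list of bonds that change, and the kind of calculation that was asked for. It saw no energy, no length and no bond order. From the drawings anyone can read the following. C1 is the methylene carbon of the ethyl group and is bonded to O2 in the reactant. O2 is bonded to C7, and C7 is bonded to N8, which carries a further amino nitrogen. Between reactant and products C1-N8 forms, C1-O2 breaks and N8-C7 breaks. The four reacting atoms make a ring of four at the transition state.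

Now the reasoning. The forecaster pictured the ethyl carbon handed from oxygen to nitrogen within that small ring. It reasoned that the nitrogen lone pair would be poorly aligned for reaching the carbon, and that the angles in the ring would be acute. The forecaster concluded that the barrier should be high. On the position of the transition state, the forecaster thought that a stable leaving fragment would push it toward the reactant side, and it reasoned that the geometric demands of the ring would keep it central. The forecaster expected the carbon to sit between oxygen and nitrogen with both bonds long and partial. It thought that the bond from nitrogen to the carbonyl carbon would be stretched only a little, since the forecaster assumed that the loss of carbon dioxide would complete after the alkyl transfer was committed.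

Next comes the geometry of the saddle point. The calculation gives C1-N8 at 2.29 Å and C1-O2 at 2.23 Å and N8-C7 at 1.49 Å at the transition state. For the words that describe bonding, charges are IAO charges and bond orders are Wiberg bond orders in the IAO basis, at B3LYP-D3(BJ)/def2-SVP on the data set's geometries. The calculation gives C1-N8 with a bond order of 0.33 at the transition state and C1-O2 with a bond order of 0.34. Beside them stand N8-C7 with a bond order of 0.86 and C7-O2 with a bond order of 1.36. On how far each has come: C1-N8 has made 32% of its change in bond order, and C1-O2 has made 64% of its change in bond order. For the third bond, N8-C7 has made 26% of its change in bond order. As a mean, on average the three forming and breaking bonds stand at 41% of their change in bond order.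

Now your question about the height. A word on convention: what follows is electronic energy at B3LYP-D3/TZVP in the gas phase wherever nothing else is named, with each barrier counted from the reactant as the data set optimised it on its own. The energies are the RGD1 data set's own, at B3LYP-D3/TZVP; the set assigned the saddle point to this reaction with a trained classifier and reports no path followed from it at a DFT level; bond orders and charges are ours, at B3LYP-D3(BJ)/def2-SVP on the data set's geometries. The calculation gives a barrier in electronic energy at B3LYP-D3/TZVP in the gas phase (above the reactant as the data set optimised it on its own) that comes to 65.7 kcal/mol. Between the two sides it gives a 0.8 kcal/mol reaction energy in electronic energy at B3LYP-D3/TZVP in the gas phase (between the molecules of the two sides, each as the data set optimised it on its own). For the way back it gives a reverse barrier of 65.0 kcal/mol in electronic energy at B3LYP-D3/TZVP in the gas phase (above the separate products, each as the data set optimised it on its own).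

That leaves the verdicts, item by item. On the barrier: the blind forecast of 66.0 kcal/mol for the barrier in electronic energy at B3LYP-D3/TZVP in the gas phase (above the reactant as the data set optimised it on its own) lies 0.3 kcal/mol over the calculated value and counts as a hit. On the position of the saddle point: the blind forecast that the transition state would be central holds: the saddle point is central. On the forming bond: the blind forecast of 2.05 Å for C1-N8 at the transition state is 0.24 Å shorter than the calculated value. On the bond to the carbonyl carbon: the forecast of 1.70 Å for N8-C7 is 0.21 Å longer than the calculated value.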